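What stands around the reacting atoms? The reactant `[H]/N=[C:2](/[CH3:4])[CH2:8][N:3]=O` has an imine carbon, C2, that bears a methyl group, C4, and a methylene group, C8. The methylene carbon carries the nitroso group through N3, which is doubly bonded to oxygen. N3 is thus one atom removed from C2 and two atoms removed from C4.

Which bonds does each channel change? Channel 2 is `[H]/N=[C:2](/[CH3:4])[CH2:8][N:3]=O>>N=[C:2]=[CH2:8].O=[N:3][CH3:4]`. The bond C4-N3 forms, C4-C2 breaks and C8-N3 breaks, and two molecules result, `C=C=N` and `CN=O`. The reacting atoms form a ring of four atoms at the transition state. Channel 1 is `[H]/N=[C:2](/C)[CH2:8][N:3]=[O:7]>>[H]/N=[C:2](/C)[N+:3]([O-:7])=[CH2:8]`. Here C2-N3 forms and C8-C2 breaks, and one molecule results, `[H]/N=[C:2](/C)[N+:3](=[CH2:8])[O-:7]`, with formal charges on N3 and O7. The reacting atoms form a ring of three atoms at its transition state.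

What would one expect from the drawings alone? The forecaster reasoned that in channel 1 the lone pair on the nitroso nitrogen could donate into the imine carbon, and that the migrating group would keep its pi system. The forecaster argued that in channel 2 a saturated methyl group would have nothing of that kind to bridge the two centres. It reasoned that two sigma bonds would be given up there for one gained, and that the fragmentation should bring little driving force. The forecaster expected that channel 1 would have the lower barrier by a clear margin.

How are the energies counted? Throughout, the level is B3LYP-D3/TZVP in the gas phase and the energies are given in electronic energy, unless something else is named; a barrier is counted from the reactant as the data set optimised it on its own. The energies are the RGD1 data set's own, at B3LYP-D3/TZVP; the set assigned each saddle point to its reaction with a trained classifier and reports no path followed from any of them at a DFT level; bond orders and charges are ours, at B3LYP-D3(BJ)/def2-SVP on the data set's geometries.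

On the ranking of the two barriers: the blind forecast that channel 1 would have the lower barrier holds: the barrier in electronic energy at B3LYP-D3/TZVP in the gas phase (above the reactant as the data set optimised it on its own) on channel 2, 74.3 kcal/mol, is higher than that on channel 1, 40.7 kcal/mol. As for the size of the gap, the blind forecast of 18.0 kcal/mol for the gap by which channel 1 would lie below the other, both barriers taken in electronic energy at B3LYP-D3/TZVP in the gas phase (above the reactant as the data set optimised it on its own), came out 15.6 kcal/mol too small.

What does each saddle point look like? The optimised geometry of channel 2 has C4-N3 at 2.03 Å and C4-C2 at 2.24 Å and C8-N3 at 1.75 Å at the transition state of channel 2. For channel 1 the calculation finds C2-N3 at 1.98 Å and C8-C2 at 2.14 Å at the transition state of channel 1.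

How far have the bonds changed there? In what comes next, by bond order is meant the Wiberg bond order in the IAO basis, at B3LYP-D3(BJ)/def2-SVP on the data set's geometries. In channel 2, on average the three forming and breaking bonds stand at 49% of their change in bond order at the transition state of channel 2. In channel 1, on average the two forming and breaking bonds stand at 49% of their change in bond order at the transition state of channel 1. Computed for both: the transition state is central in both channels.

Which bond stands further along within each picture? In channel 2, C4-C2 is further along than C4-N3 at the transition state of channel 2, and at the transition state of channel 2, C8-N3 is less advanced than C4-C2. In channel 1, C8-C2 is further along than C2-N3 at the transition state of channel 1. On how evenly the bonds change, the synchronicity at the transition state of channel 2, 0.80, is larger than that at the transition state of channel 1, 0.71.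

What of the two product sides? The reaction energy in electronic energy at B3LYP-D3/TZVP in the gas phase (between the molecules of the two sides, each as the data set optimised it on its own) on channel 2, 27.2 kcal/mol, is higher than that on channel 1, -6.3 kcal/mol.

What is the verdict on the fork? Channel 1 has the lower barrier of the two channels told here, and the barrier in electronic energy at B3LYP-D3/TZVP in the gas phase (above the reactant as the data set optimised it on its own) of channel 2 lies 33.6 kcal/mol above that of channel 1.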